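Both paths begin from a six-membered cyclic ester that carries a methyl group and a cyclopropyl group, drawn as `C[C@@H:1]1[O:4][C:9](=O)[CH2:7][CH:3]=[C:5]1C1CC1` on the one path and as `C[C@H:1]1[O:4][C:9](=O)[CH2:7][CH:3]=[C:5]1C1CC1` on the other. These two drawings are mirror images, and either enantiomer can take either path. The ring runs C1, O4, C9, C7, C3, C5 and back to C1. C1 carries the methyl group and C5 the cyclopropyl group, C9 carries the carbonyl oxygen, C7 is a methylene group, and C3 and C5 share the ring's double bond. The labels of the changing bonds are the same on both paths. Two bonds break: C7-C9 and C1-O4. C3-C5 drops to a single bond, while C7-C3 and C5-C1 each rise to a double bond. O4-C9 also rises to a double bond, and O4, C9 and the carbonyl oxygen leave as carbon dioxide, `O=C=O`. C1, C5, C3 and C7 stay joined as the chain of a diene.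

The paths part at the new C5-C1 double bond, which can take either of two geometries, and each path goes by the name of its alkene. The E-alkene path is `C[C@@H:1]1[O:4][C:9](=O)[CH2:7][CH:3]=[C:5]1C1CC1>>C/[CH:1]=[C:5](/C1CC1)[CH:3]=[CH2:7].O=[C:9]=[O:4]`, ending in `C=C/C(=C\C)C1CC1`; the Z-alkene path is `C[C@H:1]1[O:4][C:9](=O)[CH2:7][CH:3]=[C:5]1C1CC1>>C/[CH:1]=[C:5](\C1CC1)[CH:3]=[CH2:7].O=[C:9]=[O:4]`, ending in `C=C/C(=C/C)C1CC1`. For the description of the transition states, by bond order is meant the Wiberg bond order in the IAO basis, by charge the IAO charge, at B3LYP-D3(BJ)/def2-SVP. Three questions are open. How high does the barrier stand on each path? How do the two reaction energies compare? And at each transition state, which of the two breaking bonds has come further?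

For the energies, energies are given in electronic energy at ωB97M-V/def2-TZVP//B3LYP-D3(BJ)/def2-SVP in the gas phase, unless something else is named, and a barrier is counted from the reactant at its lowest located minimum. The barriers come from the two transition states and their common starting energy: going from the Z-alkene path to the E-alkene path raises the barrier in electronic energy above the reactant at its lowest located minimum at ωB97M-V/def2-TZVP//B3LYP-D3(BJ)/def2-SVP in the gas phase by 8.6 kcal/mol, from 42.9 kcal/mol to 51.5 kcal/mol. On these numbers, the Z-alkene path is favoured over the E-alkene path, of the paths computed.

The end points of the two reactions come next. Each product side holds the same atoms, and the two dienes differ in the geometry at C5-C1. The reaction energy in electronic energy between the separate, relaxed molecules of the two sides at ωB97M-V/def2-TZVP//B3LYP-D3(BJ)/def2-SVP in the gas phase on the Z-alkene path, 5.3 kcal/mol, and that on the E-alkene path, 5.4 kcal/mol, are about the same.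

The transition states themselves remain, beginning with where each stands along its path. The transition state is central in both paths. Several further measures can be set side by side: the progress of C7-C9 and C1-O4, the charges on C7, C1, O4 and C9, and the synchronicity. The two paths are about the same in the mean share of their change in bond order that the two breaking bonds have made, the charge on C7, the charge on C1, the charge on O4, the charge on C9 and the synchronicity, all at the transition state.

Which of the two breaking bonds has come further on each path? C1-O4 is further along than C7-C9 at the E-alkene transition state. At the Z-alkene transition state, C7-C9 is less advanced than C1-O4.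

One pair of barriers remains to be placed beside the first: the barrier in electronic energy above the reactant at its lowest located minimum at B3LYP-D3(BJ)/def2-SVP in the gas phase on the E-alkene path, 45.0 kcal/mol, is higher than that on the Z-alkene path, 37.5 kcal/mol.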